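`CCOC(=O)[C:3]#[N+:6][O-:7].C[C:2]1=[CH:8]C1`

Student: If a paper quotes a barrier for this cycloaddition, how far does that number depend on the level at which it was obtained?

Tutor: Start with the ring of atoms in which the bonds change. At the saddle point the reacting atoms form a ring of five atoms: C3, N6 and O7 from `CCOC(=O)[C:3]#[N+:6][O-:7]`, and C2 and C8 from `C[C:2]1=[CH:8]C1`. C3 carries the ester group and is drawn with a triple bond to N6, which bears a formal positive charge; O7 bears the negative one. C2 carries the methyl group and is drawn with a double bond to C8 inside a three-membered ring. Two bonds form: C3-C2 forms, and O7-C8 forms. C3-N6 drops to a double bond, and C2-C8 drops to a single bond. The product is `CCOC(=O)[C:3]1=[N:6][O:7][C@@H:8]2C[C@:2]12C`, in which the three-membered ring shares its C2-C8 edge with the new heterocycle.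

The saddle point and the minima on both sides were optimised at B3LYP-D3(BJ)/def2-SVP in the gas phase; every other level is a single point on those structures. What does each of the other levels do to the barrier, and what does each of them give for it? One convention comes before any energy: unless something else is named, an energy here is an electronic energy at B3LYP-D3(BJ)/def2-SVP in the gas phase, and a barrier is counted from the separated molecules.

Take the shifts before the barriers themselves, beginning with the two levels that share a basis set. In the calculation, going from B3LYP-D3(BJ)/def2-SVP to B3LYP/6-31G(d)//B3LYP-D3(BJ)/def2-SVP, in electronic energy in the gas phase, raises the barrier, counted from the separated molecules, by 5.2 kcal/mol. With the dispersion-corrected version of that level, going from B3LYP-D3(BJ)/def2-SVP to B3LYP-D3(BJ)/6-31G(d)//B3LYP-D3(BJ)/def2-SVP, in electronic energy in the gas phase, lowers the barrier, counted from the separated molecules, by 1.4 kcal/mol. Next in line, going from B3LYP-D3(BJ)/def2-SVP to M06-2X/6-311+G(d,p)//B3LYP-D3(BJ)/def2-SVP, in electronic energy in the gas phase, raises the barrier, counted from the separated molecules, by 5.0 kcal/mol. For the remaining level, going from B3LYP-D3(BJ)/def2-SVP to ωB97M-V/def2-TZVP//B3LYP-D3(BJ)/def2-SVP, in electronic energy in the gas phase, raises the barrier, counted from the separated molecules, by 4.5 kcal/mol.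

Now the barriers, in the same order of levels. The geometry's own level yields a barrier in electronic energy above the separated molecules at B3LYP-D3(BJ)/def2-SVP in the gas phase that comes to 6.6 kcal/mol. The single points then give a barrier in electronic energy above the separated molecules at B3LYP/6-31G(d)//B3LYP-D3(BJ)/def2-SVP in the gas phase that comes to 11.8 kcal/mol. Beside it stands a barrier in electronic energy above the separated molecules at B3LYP-D3(BJ)/6-31G(d)//B3LYP-D3(BJ)/def2-SVP in the gas phase that comes to 5.2 kcal/mol. The next single point returns a barrier in electronic energy above the separated molecules at M06-2X/6-311+G(d,p)//B3LYP-D3(BJ)/def2-SVP in the gas phase that comes to 11.7 kcal/mol. The list of barriers closes with a barrier in electronic energy above the separated molecules at ωB97M-V/def2-TZVP//B3LYP-D3(BJ)/def2-SVP in the gas phase that comes to 11.1 kcal/mol.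

How much energy separates the two sides of the step? The optimisation level has a reaction energy in electronic energy between the separate, relaxed molecules of the two sides at B3LYP-D3(BJ)/def2-SVP in the gas phase that comes to -68.9 kcal/mol. The computed single points supply a reaction energy in electronic energy between the separate, relaxed molecules of the two sides at B3LYP/6-31G(d)//B3LYP-D3(BJ)/def2-SVP in the gas phase that comes to -65.8 kcal/mol. Then comes a reaction energy in electronic energy between the separate, relaxed molecules of the two sides at B3LYP-D3(BJ)/6-31G(d)//B3LYP-D3(BJ)/def2-SVP in the gas phase that comes to -72.5 kcal/mol. After that we have a reaction energy in electronic energy between the separate, relaxed molecules of the two sides at M06-2X/6-311+G(d,p)//B3LYP-D3(BJ)/def2-SVP in the gas phase that comes to -74.5 kcal/mol. The series ends with a reaction energy in electronic energy between the separate, relaxed molecules of the two sides at ωB97M-V/def2-TZVP//B3LYP-D3(BJ)/def2-SVP in the gas phase that comes to -76.1 kcal/mol.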